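Which number do I quote as the barrier of this step?

Begin with the ring of five atoms in which the bonds change, read off the reaction as drawn: `COC(=O)[C:6](C)=[N+:9]=[N-:8].FC(F)(F)[C:1]#[N:3]>>COC(=O)[C@:6]1(C)[N:9]=[N:8][N:3]=[C:1]1C(F)(F)F`. The diazo compound brings C6, N9 and N8 to that ring, and the cyano group brings C1 and N3. The step drawn here, read from left to right, is a 1,3-dipolar cycloaddition of a diazo compound to a cyano group. Two bonds form: C6-C1 and N8-N3. C6-N9 drops to a single bond. C1-N3, triple on the left, stands double in the product. C6 carries the ester group and a methyl group, and C1 carries the trifluoromethyl group.

Now to your question. One saddle point can be quoted as several numbers, each of them correct. We can take them in turn. How high is the barrier in one fixed setting? How far does it move when the level of theory changes on the same geometries? And how far does it move when a continuum solvent enters?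

Fix the setting first. The setting, unless another is named: electronic energy, ωB97M-V/def2-TZVP//B3LYP-D3(BJ)/def2-SVP, the gas phase, with a barrier measured from the separated molecules. There the step has a 15.9 kcal/mol barrier above the separated molecules, in electronic energy at ωB97M-V/def2-TZVP//B3LYP-D3(BJ)/def2-SVP in the gas phase.

Turning to the level of theory, with the saddle point and the minima on both sides kept as optimised at B3LYP-D3(BJ)/def2-SVP, the barrier in electronic energy above the separated molecules in the gas phase comes to 11.8 kcal/mol at B3LYP-D3(BJ)/def2-SVP, 10.9 kcal/mol at B3LYP-D3(BJ)/6-31G(d), 15.1 kcal/mol at PBE0-D3(BJ)/def2-TZVP, 15.9 kcal/mol at ωB97X-D/6-311+G(d,p) and 15.9 kcal/mol at ωB97M-V/def2-TZVP. Each of these values can be set against the level that produced the geometries, one comparison at a time. Set against B3LYP-D3(BJ)/def2-SVP, B3LYP-D3(BJ)/6-31G(d)//B3LYP-D3(BJ)/def2-SVP moves the barrier, counted from the separated molecules, by 0.9 kcal/mol: the two values count as about the same; both barriers are in electronic energy in the gas phase. Next, set against B3LYP-D3(BJ)/def2-SVP, PBE0-D3(BJ)/def2-TZVP//B3LYP-D3(BJ)/def2-SVP raises the barrier, counted from the separated molecules, by 3.3 kcal/mol; both barriers are in electronic energy in the gas phase. The third comparison is this one: set against B3LYP-D3(BJ)/def2-SVP, ωB97X-D/6-311+G(d,p)//B3LYP-D3(BJ)/def2-SVP raises the barrier, counted from the separated molecules, by 4.1 kcal/mol; both barriers are in electronic energy in the gas phase.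

The solvent comes last, with two continuum models for each of two solvents. For acetonitrile, going from the gas phase to a conductor-like polarizable continuum model of acetonitrile at B3LYP-D3(BJ)/def2-SVP, in electronic energy, moves the barrier, counted from the separated molecules, by 0.8 kcal/mol: the two values count as about the same. With the second model, going from the gas phase to the SMD (solvation model based on density) continuum model of acetonitrile at B3LYP-D3(BJ)/def2-SVP, in electronic energy, lowers the barrier, counted from the separated molecules, by 1.8 kcal/mol. For toluene, going from the gas phase to a conductor-like polarizable continuum model of toluene at B3LYP-D3(BJ)/def2-SVP, in electronic energy, moves the barrier, counted from the separated molecules, by 0.4 kcal/mol: the two values count as about the same. With the second model, going from the gas phase to the SMD (solvation model based on density) continuum model of toluene at B3LYP-D3(BJ)/def2-SVP, in electronic energy, moves the barrier, counted from the separated molecules, by 0.6 kcal/mol: the two values count as about the same.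

Where does the step lead? The ring closes to the product `COC(=O)[C@]1(C)N=NN=C1C(F)(F)F`. The step carries a -5.5 kcal/mol reaction energy between the minima at the two ends of the path, in electronic energy at B3LYP-D3(BJ)/def2-SVP in the gas phase. It also carries a -11.3 kcal/mol reaction energy between the minima at the two ends of the path, in electronic energy at ωB97M-V/def2-TZVP//B3LYP-D3(BJ)/def2-SVP in the gas phase.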